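`CO[C:6]1=[CH:3][CH:4]=[CH:7]C1.FC[CH:9]=[O:8]`

Let's begin with the ring in which the bonds change: at the saddle point of this step, the reacting atoms C6, C3, C4, C7, C9 and O8 form a ring of six atoms, and the shape of this transition state is exo. Now look at the reaction as drawn: `CO[C:6]1=[CH:3][CH:4]=[CH:7]C1.FC[CH:9]=[O:8]>>CO[C@:6]12C[C@H:7]([CH:4]=[CH:3]1)[C@@H:9](CF)[O:8]2`. As drawn, from left to right, this step is a hetero-Diels-Alder reaction of a diene with a heterodienophile.

What can you read off the structures? The left-hand molecule is a five-membered carbon ring. C6 carries the methoxy group, a methylene group links C6 to C7, and the ring has two double bonds, C3-C6 and C7-C4. Its partner is a small aldehyde, with a fluoromethyl group on C9 and a double bond C9-O8. Which bonds must change? Two bonds form: C7-C9 and C6-O8. C9-O8 drops to a single bond, C7-C4 and C3-C6 each drop to a single bond, and C4-C3 rises to a double bond.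

The saddle point and the minima on both sides were optimised at B3LYP-D3(BJ)/def2-SVP. Every other level in this case is a single point on those structures. So you have two open questions. How high is the barrier to this change? And how far does that number differ from level to level? The setting, unless another is named: electronic energy, B3LYP-D3(BJ)/def2-SVP, the gas phase, with a barrier measured from the separated molecules.

What does each other level do to the barrier? Start with the level that changes the basis set and removes the dispersion term: going from B3LYP-D3(BJ)/def2-SVP to B3LYP/6-31G(d)//B3LYP-D3(BJ)/def2-SVP, in electronic energy in the gas phase, raises the barrier, counted from the separated molecules, by 6.1 kcal/mol. Now keep the basis set and look at the dispersion term alone: at B3LYP-D3(BJ)/def2-SVP, in electronic energy, the D3(BJ) dispersion term lowers the barrier, counted from the separated molecules, by 6.9 kcal/mol. Next, keep the dispersion term and change the basis set: going from B3LYP-D3(BJ)/def2-SVP to B3LYP-D3(BJ)/def2-TZVP//B3LYP-D3(BJ)/def2-SVP, in electronic energy in the gas phase, raises the barrier, counted from the separated molecules, by 3.9 kcal/mol. The remaining level carries another functional and another basis set: going from B3LYP-D3(BJ)/def2-SVP to M06-2X/6-311+G(d,p)//B3LYP-D3(BJ)/def2-SVP, in electronic energy in the gas phase, raises the barrier, counted from the separated molecules, by 3.5 kcal/mol.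

And the barriers themselves? In the calculation, keeping the structures of the saddle point and of the minima on both sides as B3LYP-D3(BJ)/def2-SVP gave them, the barrier in electronic energy above the separated molecules in the gas phase is 7.4 kcal/mol at B3LYP-D3(BJ)/def2-SVP, 13.5 kcal/mol at B3LYP/6-31G(d), 14.3 kcal/mol at B3LYP/def2-SVP, 11.3 kcal/mol at B3LYP-D3(BJ)/def2-TZVP and 10.9 kcal/mol at M06-2X/6-311+G(d,p).

Now turn to the two ends of the path. What separates the relaxed molecules of the two sides? The calculation arrives at a -14.0 kcal/mol reaction energy at B3LYP-D3(BJ)/def2-SVP in the gas phase, in electronic energy, between the separate, relaxed molecules of the two sides. Next comes a -8.0 kcal/mol reaction energy at B3LYP/6-31G(d)//B3LYP-D3(BJ)/def2-SVP in the gas phase, in electronic energy, between the separate, relaxed molecules of the two sides. Then there is a -7.1 kcal/mol reaction energy at B3LYP/def2-SVP//B3LYP-D3(BJ)/def2-SVP in the gas phase, in electronic energy, between the separate, relaxed molecules of the two sides. The two remaining single points give a -7.4 kcal/mol reaction energy at B3LYP-D3(BJ)/def2-TZVP//B3LYP-D3(BJ)/def2-SVP in the gas phase, in electronic energy, between the separate, relaxed molecules of the two sides and a -16.6 kcal/mol reaction energy at M06-2X/6-311+G(d,p)//B3LYP-D3(BJ)/def2-SVP in the gas phase, in electronic energy, between the separate, relaxed molecules of the two sides.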